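`n1c([n:8][c:6]([c:1]([CH2:3]N)c1N)-[c:9]1[c:5]([Cl:4])ccc[cH:2]1)-c1ccccc1`

You are looking at a pyrimidine ring that carries an amino group, a phenyl ring and an aminomethyl group, and that is joined at C6 by a single bond to C9 of a chlorophenyl ring. Here is the molecule: `n1c([n:8][c:6]([c:1]([CH2:3]N)c1N)-[c:9]1[c:5]([Cl:4])ccc[cH:2]1)-c1ccccc1`. The moving part is the bond C6-C9. What kind of step is this? The step is a turn about the bond that joins two aromatic rings, through the plane. What stands beside that bond? Next to the axis, C1 bears a methylene carbon, N8 is bare, C5 bears a chlorine and C2 bears a hydrogen. Behind the geometries and energies stands OrbMol v2 (a neural network potential). Which atoms meet on the way? Going through the plane brings C1 past C2 and N8 past C5. Only this passage was computed, not the one that brings C1 past C5.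

A forecaster studied the drawing and reasoned from the contacts alone. The forecaster judged this passage the easier of the flat routes, because it paired small with large on each side, whereas chlorine passing the aminomethyl group looked far worse. H2 pressing against the methylene group seemed as costly as the contact in a biaryl with a methyl group beside the axis, and chlorine against the lone pair of N8 added electrostatic repulsion and some steric contact. Both contacts opened the same way, the forecaster reasoned, so widening the angles at C6 and C9 relieved them together, and the side group could turn until H3 and its partner straddled H2. Regained conjugation in the flat form offered the forecaster only a small rebate against those penalties. At the start the forecaster pictured the rings nearly perpendicular, with the lone-pair side allowing slight relaxation from a right angle.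

What did the calculation find? Barriers start from the starting minimum, as gas-phase electronic energy, where nothing else is named. The passage costs a barrier of 15.7 kcal/mol in electronic energy. The path was traced from one starting conformer. The guess of 10.0 kcal/mol for the barrier in electronic energy proved 5.7 kcal/mol too low. The calculation also gives a barrier of 16.6 kcal/mol in free energy at 298 K, low modes treated after Grimme and a barrier of 14.2 kcal/mol in electronic energy for the way back. Counted from the start, the final form is 1.5 kcal/mol higher in electronic energy. In free energy at 298 K the end lies at 0.9 kcal/mol against the start. How far do the rings turn? At the saddle point the twist of one ring against the other comes to 11°; it is about 65° before the turn and about 80° after the turn. The dihedral angle C1-C6-C9-C5 measures 169° at the saddle point. Which contacts does the passage reach? Where C1 passes C2, the nearest approach is H3···H2 at 1.79 Å. At the saddle point, where N8 meets C5, N8···Cl4 is down to 2.81 Å. What happens at the axis? The angle N8-C6-C9 is 115° before the turn, 114° in the transition structure and 116° after the turn. C6-C9 goes from 1.49 Å before the turn to 1.51 Å at the transition state and to 1.49 Å after the turn. The potential imitates ωB97M-V with def2-TZVPD. And the starting twist? On the twist at the start the forecaster offered 76°, which is about 11° too wide.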